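The bonds to be made and broken are named by the labels of the reaction `CC(C)(C)[C@@:4]1(C)[CH:5]=[CH:2][CH2:6][S:9]1(=O)=O>>CC(C)(C)/[C:4](C)=[CH:5]\[CH:2]=[CH2:6].O=[S:9]=O`: C4-S9 and C6-S9 break, C4-C5 and C2-C6 each rise to a double bond, and C5-C2 drops to a single bond. The step drawn here, read from left to right, is a cheletropic loss of sulfur dioxide from a 3-sulfolene to a diene. The reactant is a five-membered ring of four carbon atoms and one sulfur atom. Going round it from sulfur, the labels run S9, C4, C5, C2, C6 and back to S9. S9 carries two oxygen atoms, each drawn with a double bond, and these stay on it in the product, where S9 has left as sulfur dioxide. That small molecule holds S9 and its two oxygen atoms and no carbon atom. The two bonds that break are the only links between S9 and the carbon skeleton, so their breaking separates the reactant into two molecules. No bond forms between atoms that were apart in the reactant: every carbon-carbon connection of the diene is already present in the ring. The two carbon ends of the breaking bonds differ as drawn. C4 carries no hydrogen: its four neighbours are S9, C5, a methyl group and a tert-butyl group, and it is a stereocentre as drawn. C6 is a methylene group, with two hydrogens, joined to S9 and C2. C5 and C2 stand between these two ends, each bearing one hydrogen and joined by the one carbon-carbon double bond of the ring. The methyl and tert-butyl groups thus stand on a carbon that loses its bond to sulfur, right next to C5, while C5, C2 and C6 bear nothing but hydrogen. In the product, C4 keeps its methyl and tert-butyl groups and becomes the substituted end of the diene, doubly bonded to C5, and C6 becomes a terminal methylene group doubly bonded to C2. C4 is no stereocentre in the product. C5-C2 links the two double bonds of the diene as a single bond. Counted from the minimum at the reactant end of the path, the energies are electronic, at B3LYP-D3(BJ)/def2-SVP in the gas phase; how far a bond has come is measured by the share made of its change in Wiberg bond order from end to end of the path. This step's barrier is 26.6 kcal/mol and its reaction energy +6.9 kcal/mol. At the saddle point C4-S9 measures 2.52 Å (bond order 0.24) and C6-S9 measures 2.36 Å (bond order 0.31). At the saddle point the two breaking bonds have come 64% of their way on the mean; its class, 408 steps computed alike, has a median of 54%, with eight of ten from 50% to 58%: this step lies over the upper end of that span. Cut in two at their median reaction energy, +1.1 kcal/mol, these steps stand so: the half with the lower reaction energies has its saddle points at a median of 54%, the other half at 55%: within a point of each other: in this class the two halves do not part; this step is of the half with the higher reaction energies. Its class beside two others computed alike, in the order of their median reaction energies; each gives that median and the median of how far the bonds have come at the saddle points: 3,848 steps of the kind a Diels-Alder reaction: -34.9 kcal/mol, 35%; 415 steps of the kind a 1,3-dipolar cycloaddition of a nitrone to an alkene: -20.9 kcal/mol, 39%; this step's own class, 408 steps: +1.1 kcal/mol, 54%. On a next step of this step's class allow for 4 points to either side of the class's median: eight of ten or more of its steps lie within that. On the same geometries the more reliable ωB97M-V/def2-TZVP gives this step a barrier of 41.4 kcal/mol and a reaction energy of +18.1 kcal/mol. At ωB97M-V/def2-TZVP the median reaction energy for this step's class would be about +14 kcal/mol in place of +1.1 kcal/mol.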